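Start with the groups on the drawing. The reaction for the cyclopropyl member: `C1CC1[N+:3](=[CH2:6])[O-:8].C[C:2]#[C:4]C>>C[C:2]1=[C:4](C)[O:8][N:3](C2CC2)[CH2:6]1`. N3 carries the cyclopropyl ring, C6 is a bare methylene end, and O8 carries the formal negative charge. The nitrone here is `[CH2:6]=[N+:3]([O-:8])C1CC1`. The alkyne `C[C:2]#[C:4]C` has one methyl group on C2 and one on C4, and both members share it. The phenyl member differs in one place only: its nitrone is `[CH2:6]=[N+:3]([O-:8])c1ccccc1`, with a phenyl ring on N3. N3 gains no new bond, but C6 and O8 are each bonded to it, and the change sits next to both reacting ends of the dipole. Two bonds form, C6-C2 and O8-C4, and a five-membered ring closes. C6-N3 drops to a single bond, and C2-C4 drops from a triple to a double bond.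

The forecaster reasoned that the phenyl ring would conjugate with the nitrone and would stabilize the separated molecule. It reasoned that part of this conjugation would be lost on the way to the transition state, and that the barrier would go up. The forecaster thought the methyl-bearing alkyne would need the nitrone to be a good donor (probably a mistake, as such an electron-rich alkyne usually pairs better with a good acceptor), and that the phenyl group would weaken it as a donor. The cyclopropyl group was expected to donate through its bent bonds and to leave the dipole more reactive. The forecaster concluded that the cyclopropyl member would have the lower barrier, and it guessed a size for the gap.

Unless something else is named, an energy here is an electronic energy at ωB97M-V/def2-TZVP on geometries from B3LYP-D3(BJ)/def2-SVP in the gas phase and a barrier is counted from the separated molecules. The blind forecast that the cyclopropyl member would have the lower barrier does not hold: the barrier in electronic energy above the separated molecules at ωB97M-V/def2-TZVP//B3LYP-D3(BJ)/def2-SVP in the gas phase for the cyclopropyl member, 16.4 kcal/mol, is higher than that for the phenyl member, 12.5 kcal/mol. In the calculation, the barrier in electronic energy above the separated molecules at ωB97M-V/def2-TZVP//B3LYP-D3(BJ)/def2-SVP in the gas phase of the cyclopropyl member lies 3.9 kcal/mol above that of the phenyl member. On the gap itself, the blind forecast of 2.5 kcal/mol for the gap by which the cyclopropyl member would lie below the other, both barriers taken in electronic energy above the separated molecules at ωB97M-V/def2-TZVP//B3LYP-D3(BJ)/def2-SVP in the gas phase, came out 6.4 kcal/mol too large.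

Now the transition states, where the reacting atoms form a ring of five atoms in both members. Swapping the group on N3 leaves two distances to compare. Begin with the carbon end, C6, and its new partner C2. C6-C2 at the transition state of the phenyl member, 2.18 Å, is longer than that bond at the transition state of the cyclopropyl member, 2.13 Å. Then the oxygen end, where O8 meets C4. O8-C4 at the transition state of the phenyl member, 2.23 Å, is longer than that bond at the transition state of the cyclopropyl member, 2.18 Å.

For what comes now, bond orders are Wiberg bond orders in the IAO basis, at B3LYP-D3(BJ)/def2-SVP. How far has each forming bond come at the saddle point? The two members are about the same in the share of its change in bond order that C6-C2 has made and the share of its change in bond order that O8-C4 has made, all at the transition state. And where on the path do the two saddle points sit? The transition state is early in both members.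

Where does the step end? At `CC1=C(C)ON(C2CC2)C1` for the cyclopropyl member and at `CC1=C(C)ON(c2ccccc2)C1` for the phenyl member. The reaction energy in electronic energy between the separate, relaxed molecules of the two sides at ωB97M-V/def2-TZVP//B3LYP-D3(BJ)/def2-SVP in the gas phase for the cyclopropyl member, -49.9 kcal/mol, is higher than that for the phenyl member, -52.6 kcal/mol.

Last stop, the geometry's own level: the barrier in electronic energy above the separated molecules at B3LYP-D3(BJ)/def2-SVP in the gas phase for the cyclopropyl member, 11.7 kcal/mol, is higher than that for the phenyl member, 7.4 kcal/mol.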